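The alkene `C[C:7](C)=[CH:4]F` carries two methyl groups on C7 and a fluorine on C4. Its partner `Clc1ccc([C:5](=[O:1])[O:6][OH:9])cc1` carries a 4-chlorophenyl group on C5, and C5 also holds O1 and O6, with O9 and H9 at the end of the chain. The whole reaction as drawn is `C[C:7](C)=[CH:4]F.Clc1ccc([C:5](=[O:1])[O:6][OH:9])cc1>>C[C:7]1(C)[C@H:4](F)[O:9]1.Clc1ccc([C:5]([OH:1])=[O:6])cc1`. C7-O9 and C4-O9 form and close a ring on the alkene carbons, O9-O6 and O9-H9 break, and H9-O1 forms. C7-C4 drops to a single bond, C5-O1 drops to a single bond and O6-C5 rises to a double bond.

The second member runs the same reaction with `N#Cc1cccc([C:5](=[O:1])[O:6][OH:9])c1`: a 3-cyanophenyl group stands on C5 in place of the 4-chlorophenyl group, and the alkene stays as it was. C5 gains and loses no bond as drawn. It sits next to the reacting atoms O6 and O1, with O9-O6 breaking at the one and H9-O1 forming at the other.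

What does this exchange on C5 do to the barrier? Does its reach stop at O6 and O1, or do the bonds to the alkene carbons feel it as well? Energies are given in electronic energy at ωB97M-V/def2-TZVP//B3LYP-D3(BJ)/def2-SVP in the gas phase, unless something else is named, and a barrier is counted from the separated molecules. For the barrier itself, from the 4-chlorophenyl member to the 3-cyanophenyl member the barrier in electronic energy above the separated molecules at ωB97M-V/def2-TZVP//B3LYP-D3(BJ)/def2-SVP in the gas phase goes down by 1.4 kcal/mol, from 20.1 kcal/mol to 18.7 kcal/mol.

The transition states can now be taken bond by bond. By bond order is meant the Wiberg bond order in the IAO basis, by charge the IAO charge, at B3LYP-D3(BJ)/def2-SVP. How does O9-O6, one atom away from C5, stand against the two bonds of H9? O9-O6 is further along than H9-O1 at the transition state of the 4-chlorophenyl member, and at the transition state of the 4-chlorophenyl member, O9-O6 is further along than O9-H9. Turning to the cyano compound, at the transition state of the 3-cyanophenyl member, O9-O6 is further along than H9-O1, and at the transition state of the 3-cyanophenyl member, O9-H9 is less advanced than O9-O6.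

Then the two new bonds to O9: how do they stand against each other? C4-O9 and C7-O9 are about equally far along at the transition state of the 4-chlorophenyl member, and C4-O9 and C7-O9 are about equally far along at the transition state of the 3-cyanophenyl member. Set against the bonds of H9, C4-O9 is further along than H9-O1 at the transition state of the 4-chlorophenyl member, and at the transition state of the 4-chlorophenyl member, C4-O9 is further along than O9-H9. The cyano compound gives the same pair of comparisons: at the transition state of the 3-cyanophenyl member, H9-O1 is less advanced than C4-O9, and C4-O9 is further along than O9-H9 at the transition state of the 3-cyanophenyl member. For the other new bond to O9, at the transition state of the 4-chlorophenyl member, C7-O9 is further along than O9-H9, and C7-O9 is further along than O9-H9 at the transition state of the 3-cyanophenyl member.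

Where on the path do these structures stand? In the calculation, the transition state is early in both members. The remaining measures at this point can go side by side: the two members are about the same in the mean share of their change in bond order that the several forming and breaking bonds have made, the charge on C7, the charge on C4, the charge on O9, the charge on H9, the charge on O6, the charge on O1 and the synchronicity, all at the transition state. At the end of the step the calculation gives a reaction energy of -58.3 kcal/mol in electronic energy between the separate, relaxed molecules of the two sides at ωB97M-V/def2-TZVP//B3LYP-D3(BJ)/def2-SVP in the gas phase for the 4-chlorophenyl member. Beside it stands a reaction energy of -58.9 kcal/mol in electronic energy between the separate, relaxed molecules of the two sides at ωB97M-V/def2-TZVP//B3LYP-D3(BJ)/def2-SVP in the gas phase for the 3-cyanophenyl member. Read as a pair, the reaction energy in electronic energy between the separate, relaxed molecules of the two sides at ωB97M-V/def2-TZVP//B3LYP-D3(BJ)/def2-SVP in the gas phase for the 4-chlorophenyl member, -58.3 kcal/mol, and that for the 3-cyanophenyl member, -58.9 kcal/mol, are about the same. A second pair of barriers belongs beside the first: the barrier in electronic energy above the separated molecules at B3LYP-D3(BJ)/def2-SVP in the gas phase for the 3-cyanophenyl member, 8.1 kcal/mol, is lower than that for the 4-chlorophenyl member, 9.4 kcal/mol.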